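`c1cc(-[c:11]2[n:6][n:9][cH:10][n:7][n:5]2)co1.[CH:8]#[CH:1]`

The carbon C11 of the six-membered ring carries a furan ring and has N5 and N6 as its ring neighbours. Across the ring, C10 carries only a hydrogen and has N7 and N9 as its neighbours. The partner is acetylene, whose carbons C8 and C1 each bear one hydrogen. The reaction as drawn is `c1cc(-[c:11]2[n:6][n:9][cH:10][n:7][n:5]2)co1.[CH:8]#[CH:1]>>c1cc([C@@:11]23[N:6]=[N:9][C@@H:10]([N:7]=[N:5]2)[CH:8]=[CH:1]3)co1`. As drawn, from left to right, this step is a Diels-Alder reaction of an azine with an alkyne. In the drawn product C10-C8 and C11-C1 are new bonds, and no bond is drawn as broken. C10 and C11 have become bridgeheads, C10 still with its hydrogen and C11 with its furan ring. Three bridges of two atoms each link them: N7 and N5, N9 and N6, C8 and C1.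

From the structures alone, one would look at the two partners for the height of the barrier. The forecaster reasoned that acetylene would be a poor donor toward a strongly electron-poor ring, and that the furyl group on C11 would push the barrier slightly upward. The forecaster argued that C10 would be the more open and more electrophilic carbon, while C11 would be shielded by the furyl ring. The bond C10-C8 should therefore run ahead of C11-C1. Both bonds should still develop in one event, with a single transition state and no intermediate. The forecaster expected that transition state in the central region of the path. The whole passage would run in one stage.

The level is B3LYP-D3(BJ)/def2-SVP in the gas phase, the energies are given in electronic energy and a barrier is counted from the complex of the two partners, unless something else is named. Throughout, by bond order is meant the Wiberg bond order in the IAO basis. For the atom pairs C10 and C8, C11 and C1, at 2% of the stretch of the path in which the bonds change, the electronic energy at B3LYP-D3(BJ)/def2-SVP in the gas phase is 8.6 kcal/mol above the complex of the two partners, with C10-C8 at 2.56 Å (bond order 0.06), C11-C1 at 2.61 Å (0.05).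

Where does the transition state lie? 42% of the stretch of the path in which the bonds change lies before the transition state. The blind forecast that the transition state would be central does not hold: at the transition state the two forming bonds stand, on average, at 32% of their change in bond order; under 40% counts as early and over 60% as late, so it is early; the per cent of the stretch measures something else, the place on the way. Crossing it costs a 21.7 kcal/mol barrier above the complex of the two partners, in electronic energy at ωB97M-V/def2-TZVP//B3LYP-D3(BJ)/def2-SVP in the gas phase. The path itself has a 19.7 kcal/mol barrier above the complex of the two partners, in electronic energy at B3LYP-D3(BJ)/def2-SVP in the gas phase. The blind forecast of 22.0 kcal/mol for the barrier in electronic energy above the complex of the two partners at B3LYP-D3(BJ)/def2-SVP in the gas phase turned out 2.3 kcal/mol too high.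

Do C10-C8 and C11-C1 change together or one after the other? The blind forecast that C10-C8 would change before C11-C1 along the path has the numbers leaning in its favour: they put C10-C8 ahead, though not by enough on every measure for a firm call. C10-C8 is half changed at 52% of the stretch of the path in which the bonds change, and C11-C1 is half changed at 58% of that stretch. As for the form of the passage, the blind forecast that the path would run in one stage holds: along the path the bonds change in one stage.

Returning to the pairs C10 and C8, C11 and C1, at 74% of the stretch of the path in which the bonds change, the electronic energy at B3LYP-D3(BJ)/def2-SVP in the gas phase is 1.6 kcal/mol below the complex of the two partners, with C10-C8 at 1.72 Å (bond order 0.83), C11-C1 at 1.90 Å (0.72). The point at 74% of that stretch is not the path's end: its energy stands 30.2 kcal/mol above the minimum at the product end of the path. The calculation gives a -31.8 kcal/mol reaction energy between the minima at the two ends of the path, in electronic energy at B3LYP-D3(BJ)/def2-SVP in the gas phase.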